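In `CO/[CH:9]=[CH:2]/[CH:8]=[CH2:7].C[C:3]([N+](=O)[O-])=[CH2:1]>>CO[C@H:9]1[CH:2]=[CH:8][CH2:7][CH2:1][C@@:3]1(C)[N+](=O)[O-]`, the bonds that have to be made are C7-C1 and C9-C3, and none has to break. The step drawn here, read from left to right, is a Diels-Alder reaction.

The first molecule, `CO/[CH:9]=[CH:2]/[CH:8]=[CH2:7]`, is the diene. Its chain of four carbons runs C9, C2, C8, C7, with one double bond between C9 and C2 and another between C8 and C7. C7 is a methylene end, carrying two hydrogens. C9 is the other end of the chain and carries one hydrogen and a methoxy group, attached through its oxygen. C2 and C8 each carry one hydrogen. The second molecule, `C[C:3]([N+](=O)[O-])=[CH2:1]`, is an alkene whose double bond joins C1, a methylene end, to C3. C3 carries no hydrogen: it bears a methyl group and a nitro group, in which the nitrogen has a formal positive charge and one oxygen a formal negative charge.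

The labels pair the ends of the two molecules: C7 is joined to C1, and C9 is joined to C3. In the same step, C8-C2 rises to a double bond. C7-C8 drops to a single bond, C2-C9 drops to a single bond, and C1-C3 drops to a single bond. At the saddle point the reacting atoms form a ring of six atoms, in an endo arrangement.

The product, `CO[C@H:9]1[CH:2]=[CH:8][CH2:7][CH2:1][C@@:3]1(C)[N+](=O)[O-]`, has a new six-membered carbon ring. The methoxy group stands on C9, the methyl and nitro groups stand on the neighbouring ring atom C3, and both of these atoms are drawn as stereocentres.

Both barriers are electronic energies in the gas phase, counted from the separated molecules, on geometries from B3LYP-D3(BJ)/def2-SVP. From B3LYP-D3(BJ)/def2-SVP to B3LYP-D3(BJ)/def2-TZVP this step's barrier goes from 4.0 kcal/mol to 9.3 kcal/mol: by +5.3 kcal/mol. For that change the class's median is +4.1 kcal/mol over 3,831 steps computed alike; eight of ten lie between +3.3 kcal/mol and +5.1 kcal/mol; this step lies over the upper end of that span. The barrier at B3LYP-D3(BJ)/def2-SVP with the class's median added came within 1.0 kcal/mol of the barrier at B3LYP-D3(BJ)/def2-TZVP in eight of ten or more of these steps: allow for as much on a next step of the class. On this step itself 4.0 kcal/mol with the median added gives 8.1 kcal/mol, 1.2 kcal/mol from the 9.3 kcal/mol at B3LYP-D3(BJ)/def2-TZVP: outside that allowance.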